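`CC(C)/[CH:7]=[S+:6]/[O-:2].C[C:4](C(F)(F)F)=[CH2:3]`

How does exchanging the trifluoromethyl group on C4 for a cyclopropyl group alter the cycloaddition of `CC(C)/[CH:7]=[S+:6]/[O-:2]` to a disubstituted alkene, from the barrier to the transition state?

The answer starts from the structures as drawn. In `CC(C)/[CH:7]=[S+:6]/[O-:2]`, C7 carries an isopropyl group and a hydrogen and is doubly bonded to S6. S6 carries the positive formal charge and bears O2, which has the negative one. The alkene `[CH2:3]=[C:4](C)C(F)(F)F` has a methylene end, C3, and a substituted end, C4, which carries a methyl group and the trifluoromethyl group. In `[CH2:3]=[C:4](C)C1CC1` the same carbon carries the methyl group and a cyclopropyl group, and nothing else differs. Two bonds form, C7-C3 and O2-C4, and the atoms C7, S6, O2, C4 and C3 close a ring of five atoms in `CC(C)[C@H:7]1[CH2:3][C@@:4](C)(C(F)(F)F)[O:2][S:6]1` and `CC(C)[C@H:7]1[CH2:3][C@@:4](C)(C2CC2)[O:2][S:6]1`. C3-C4 drops to a single bond, and C7-S6 drops to a single bond. The group that varies sits directly on C4, an atom that gains a bond.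

The forecaster reasoned that C7 would act as the electrophilic end and C3 as the nucleophilic end, leaving partial positive character on C4. It thought that the group on C4 would decide the barrier. A cyclopropyl group should stabilise a cationic centre beside it and should make C3 a better nucleophile. A trifluoromethyl group should do the opposite on both counts. The forecaster expected the cyclopropyl member to have the lower barrier, with a clear separation between the two members.

What follows is electronic energy at ωB97M-V/def2-TZVP on geometries from B3LYP-D3(BJ)/def2-SVP in the gas phase wherever nothing else is named, with each barrier counted from the separated molecules. On the direction of the effect, the blind forecast that the cyclopropyl member would have the lower barrier holds: the barrier in electronic energy above the separated molecules at ωB97M-V/def2-TZVP//B3LYP-D3(BJ)/def2-SVP in the gas phase for the trifluoromethyl member, 18.2 kcal/mol, is higher than that for the cyclopropyl member, 16.3 kcal/mol. The blind forecast of 3.0 kcal/mol for the gap by which the cyclopropyl member would lie below the other, both barriers taken in electronic energy above the separated molecules at ωB97M-V/def2-TZVP//B3LYP-D3(BJ)/def2-SVP in the gas phase, came out 1.1 kcal/mol too large, which counts as a hit. In the calculation, the barrier in electronic energy above the separated molecules at ωB97M-V/def2-TZVP//B3LYP-D3(BJ)/def2-SVP in the gas phase of the trifluoromethyl member lies 1.9 kcal/mol above that of the cyclopropyl member. For comparison, the barrier in electronic energy above the separated molecules at B3LYP-D3(BJ)/def2-SVP in the gas phase for the trifluoromethyl member, 6.9 kcal/mol, is higher than that for the cyclopropyl member, 5.4 kcal/mol. For the whole step, the reaction energy in electronic energy between the separate, relaxed molecules of the two sides at ωB97M-V/def2-TZVP//B3LYP-D3(BJ)/def2-SVP in the gas phase for the cyclopropyl member, -39.0 kcal/mol, is lower than that for the trifluoromethyl member, -37.4 kcal/mol.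

Next come the two transition states, each exo. Endo and exo go by the alkene's methyl group here, and not by the group that is varied. Charges are IAO charges and bond orders are Wiberg bond orders in the IAO basis, at B3LYP-D3(BJ)/def2-SVP. The transition state is early in both members, and the two members are about the same in the mean share of their change in bond order that the two forming bonds have made, the charge on C7 and the charge on C3, all at the transition state. How evenly do the bonds change? The synchronicity at the transition state of the trifluoromethyl member, 0.82, is larger than that at the transition state of the cyclopropyl member, 0.75. The group that was exchanged stands on C4, one atom of the forming O2-C4 bond. At that carbon, the charge on C4 at the transition state of the cyclopropyl member, 0.11 e, is more positive than that at the transition state of the trifluoromethyl member, 0.04 e. At the other atom of that bond, the charge on O2 at the transition state of the cyclopropyl member, -0.77 e, is more negative than that at the transition state of the trifluoromethyl member, -0.72 e.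

Does the charge on O2 at the transition state go along with the barrier here?

In this pair the lower barrier in electronic energy above the separated molecules at ωB97M-V/def2-TZVP//B3LYP-D3(BJ)/def2-SVP in the gas phase goes with the more negative charge on O2 at the transition state.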